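`CC(C)/[CH:4]=[S+:1]/[O-:6].c1csc([CH:5]=[CH2:8])n1>>CC(C)[C@H:4]1[S:1][O:6][CH2:8][C@@H:5]1c1nccs1`

`CC(C)/[CH:4]=[S+:1]/[O-:6].O=C[CH:5]=[CH2:8]>>CC(C)[C@H:4]1[S:1][O:6][CH2:8][C@@H:5]1C=O`

One class holds both reactions shown: taken from left to right as drawn, either one is a 1,3-dipolar cycloaddition of a sulfine (a thiocarbonyl oxide) to an alkene.

The thiazol-2-yl member and the formyl member share one left-hand partner: the same sulfine, with an isopropyl group on C4, C4 joined to S1, and O6 on that sulfur. The other partner on the left is in each case an alkene, with C5 and C8 as its two double-bonded carbons. C8 is a bare methylene end, and C5 carries one hydrogen and the group that varies. The right-hand side of each reaction is one molecule, a five-membered ring of C4, S1, O6, C8 and C5. In both members it has two bonds that the left-hand side lacks, C4-C5 and O6-C8. The double bond C4-S1 drops to a single bond, and so does the double bond C5-C8. The formal charges on S1 and O6 are gone. The one group changed from member to member is the substituent on C5: a thiazol-2-yl ring in the thiazol-2-yl member, a formyl group in the formyl member. On each side that group is bonded directly to C5, an atom whose bonds change: on the left an alkene carbon next to C8, on the right a ring carbon between C4 and C8.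

Both reaction energies are defined alike: the difference between the separate, relaxed molecules of the two sides, with the left-hand side subtracted; the four reaction energies are electronic energies, computed for the gas phase; lower means further towards the negative; at 1.0 kcal/mol or less apart, two reaction energies are too close to call; the same structures, those optimised at B3LYP-D3(BJ)/def2-SVP, are used at both levels.

For the reaction energy at B3LYP-D3(BJ)/def2-SVP the calculation returns -42.3 kcal/mol for the thiazol-2-yl member and -40.5 kcal/mol for the formyl member: a difference of 1.8 kcal/mol, and the thiazol-2-yl member lies lower.

At B3LYP-D3(BJ)/def2-TZVP the thiazol-2-yl member shows a reaction energy of -23.9 kcal/mol, the formyl member one of -22.9 kcal/mol: too close to call, the difference being 1.0 kcal/mol.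

Run the formyl member's reaction forwards and the thiazol-2-yl member's backwards, on paper: the energy of that exchange is the formyl member's reaction energy less the thiazol-2-yl member's.

The step from B3LYP-D3(BJ)/def2-SVP to B3LYP-D3(BJ)/def2-TZVP changes the reaction energy of the thiazol-2-yl member by +18.4 kcal/mol and that of the formyl member by +17.6 kcal/mol; the difference was +1.8 kcal/mol and becomes +1.0 kcal/mol: a change of 0.8 kcal/mol.

From 376 reactions of this class 480 pairs were formed and counted: the median sizes are 18.3 kcal/mol for the shift of a reaction energy and 0.6 kcal/mol for the change of a difference; in eight pairs out of ten the change stays at 1.5 kcal/mol or less; of 374 pairs with a lower member at B3LYP-D3(BJ)/def2-SVP, that member is still the lower at B3LYP-D3(BJ)/def2-TZVP in 329, the other one in 2, and the call is too close in 43; this pair is part of that count.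

If the pair is a new one of this class, no correction is applied: the difference at B3LYP-D3(BJ)/def2-SVP is taken over at B3LYP-D3(BJ)/def2-TZVP, and eight times out of ten that misses by 1.5 kcal/mol or less; of the 374 ranked pairs the ranking survives in 329; the 0.6 kcal/mol of a difference compares with 18.3 kcal/mol for a reaction energy on its own: at least double; the counts compare one setting with the other and give no verdict on either level.

For this pair the rule is off by 0.8 kcal/mol, a miss within the 1.5 kcal/mol that covers eight pairs in ten; the thiazol-2-yl member lies lower at B3LYP-D3(BJ)/def2-SVP, while at B3LYP-D3(BJ)/def2-TZVP no lower member can be named.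

How often such an estimate holds was counted on some computed cases of the class; for further cases it may hold less often.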